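Notes to self on the ring opening of `CNC1(C)CC1(O)O` to `C=C(C)C(O)(O)NC`. What the forecaster could see: the two drawn structures, the list of bonds that change, the level and the medium. What it could not see: any length, bond order, charge or energy from the calculation.

The structures, read off as drawn, with labels in `C[C:3]1([NH:1]C)[CH2:5][C:9]1(O)O>>C[C:3](=[CH2:5])[C:9](O)(O)[NH:1]C`. The reactant is a three-membered ring of C3, C5 and C9. C3 carries a methyl group and the methylamino nitrogen N1, C5 is a methylene, and C9 carries two hydroxyl groups. In the product the ring is gone. C9-C5 breaks, N1-C3 breaks, C9-N1 forms, and C3-C5 rises to a double bond. So the nitrogen has changed its carbon, and C9 now holds both hydroxyl groups, N1 and the propenyl carbon C3. The reacting atoms N1, C3, C5 and C9 form a ring of four atoms at the saddle point.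

Now the forecast. The forecaster reasoned that the lone pair on nitrogen drives the shift. It pictured N1 bridging between C3 and C9 in a roughly symmetric way, and it expected the forming bond to be somewhat longer than the breaking bond to nitrogen. The forecaster argued that the two hydroxyl groups should stabilise positive character building up on C9, which should bring the barrier down. Against that, the forecaster thought three bonds reorganising at once should be costly, and it expected the reach of nitrogen across the ring to be awkward. The forecaster judged the product to be the more stable side, and it thought this should pull the transition state a little toward the reactant. Its committed guess on position was a central transition state.

Next, the geometry from the calculation. The saddle point shows C9-C5 at 2.36 Å and N1-C3 at 1.74 Å and C9-N1 at 2.23 Å at the transition state. On the two bonds to nitrogen: N1-C3 at the transition state, 1.74 Å, is shorter than C9-N1, 2.23 Å.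

A convention for what comes next: charges are IAO charges and bond orders are Wiberg bond orders in the IAO basis, at B3LYP-D3(BJ)/def2-SVP on the data set's geometries. At the ring bond that opens, the calculation gives a C9-C5 bond order of 0.13 at the transition state, and for the bond that becomes the alkene it gives a C3-C5 bond order of 1.27. On how far each bond to nitrogen has come: N1-C3 stands at 41% of its change in bond order, and C9-N1 stands at 18% of its change in bond order. For the ring bond, C9-C5 stands at 87% of its change in bond order. Averaged, on average the three forming and breaking bonds stand at 49% of their change in bond order. The charges at the two carbons that part company come out as 0.55 e on C9 and -0.59 e on C5.

Then the energies, with the convention stated once: unless something else is named, an energy here is an electronic energy at B3LYP-D3/TZVP in the gas phase, and a barrier is counted from the reactant as the data set optimised it on its own. The energies are the RGD1 data set's own, at B3LYP-D3/TZVP; the set assigned the saddle point to this reaction with a trained classifier and reports no path followed from it at a DFT level; bond orders and charges are ours, at B3LYP-D3(BJ)/def2-SVP on the data set's geometries. The data set lists this step in the opposite direction: the side told here as the reactant is the one that it lists as the product, and the barrier told here is counted from the data set's own energies of the saddle point and of that side. The calculation gives a 60.3 kcal/mol barrier in electronic energy at B3LYP-D3/TZVP in the gas phase (above the reactant as the data set optimised it on its own). Between the two sides it gives a reaction energy in electronic energy at B3LYP-D3/TZVP in the gas phase (between the molecules of the two sides, each as the data set optimised it on its own) that comes to -13.9 kcal/mol. For the way back it gives a reverse barrier in electronic energy at B3LYP-D3/TZVP in the gas phase (above the product as the data set optimised it on its own) that comes to 74.2 kcal/mol.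

Verdicts, item by item. On the breaking bond to nitrogen: the blind forecast of 1.90 Å for N1-C3 at the transition state was 0.16 Å too long. On the forming bond to nitrogen: the forecast of 2.10 Å for C9-N1 was 0.13 Å too short, which counts as a hit. On the position of the saddle point: the blind forecast that the transition state would be central holds: this is a central transition state. On the height of the barrier: the blind forecast of 40.0 kcal/mol for the barrier in electronic energy at B3LYP-D3/TZVP in the gas phase (above the reactant as the data set optimised it on its own) was 20.3 kcal/mol too low.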